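Notes to self on the ring closure of `C=CN/C=C(\N)O` to `[H]/N=C(\O)C1NC1C`. The forecaster could see the two drawn structures, the bonds that change, the method and the medium. It could see no energy, no length and no bond order from the calculation.

What the drawings say, with labels: `O/[C:7](=[CH:2]/N[CH:3]=[CH2:1])[NH2:6]>>[H]/[N:6]=[C:7](\O)[CH:2]1N[CH:3]1[CH3:1]`. H6 starts on N6 and ends on C1. C1-H6 forms, C2-C3 forms, N6-H6 breaks. C7-N6 rises to a double bond, C7-C2 drops to a single bond, C3-C1 drops to a single bond. C2 and C3 are both joined to the same unlabelled nitrogen, so the new carbon-carbon bond closes a three-membered ring in the product.

Now the forecast. The forecaster pictured an intramolecular ene-type transfer of H6 in one motion. The forecaster reasoned that closing the small ring would cost energy already as the two carbons approach, and that the linking nitrogen would have to give up its conjugation with both carbons. It reasoned that both reacting ends carry donor groups, so it expected no polarization to help. The forecaster concluded that the barrier should lie above that of an ordinary ene reaction. For the geometry, the forecaster assumed that H6 would sit near the midpoint of its migration, so that its new bond to carbon should be somewhat stretched. The carbon-carbon bond was expected to stay incomplete, since the forecaster thought the small ring would resist closing. The forecaster judged that the transition state would be central.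

On to the calculation, geometry before energy. The reacting atoms form a ring of six atoms at the saddle point. The optimised saddle point has C1-H6 measuring 1.32 Å at the transition state, against C1-H6 measuring 1.10 Å at the product end of the path. The blind forecast of 1.45 Å for C1-H6 at the transition state was 0.13 Å too long, which counts as a hit. The ring-closing contact comes out as C2-C3 measuring 2.00 Å, and the finished bond as C2-C3 measuring 1.51 Å at the product end of the path. For this distance, the blind forecast of 2.05 Å for C2-C3 at the transition state was 0.05 Å too long, which counts as a hit. The bond being given up shows N6-H6 measuring 1.40 Å, starting from N6-H6 measuring 1.02 Å at the reactant end of the path.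

A convention for what comes next: charges are IAO charges and bond orders are Wiberg bond orders in the IAO basis, at B3LYP-D3(BJ)/def2-SVP. In bond-order terms, C1-H6 has made 54% of its change in bond order at the transition state, and C2-C3 has made 42% of its change in bond order. For the bond to nitrogen, N6-H6 has made 58% of its change in bond order. On average the three forming and breaking bonds stand at 51% of their change in bond order, and the calculation assigns a synchronicity of 0.91 at the transition state. About where the saddle point lies on the path: the blind forecast that the transition state would be central holds: the saddle point is central.

Energies. Convention once: what follows is electronic energy at ωB97M-V/def2-TZVP on geometries from B3LYP-D3(BJ)/def2-SVP in the gas phase wherever nothing else is named, with each barrier counted from the minimum at the reactant end of the path. End to end, the step has a -3.8 kcal/mol reaction energy in electronic energy between the minima at the two ends of the path at ωB97M-V/def2-TZVP//B3LYP-D3(BJ)/def2-SVP in the gas phase. The geometry method itself yields a barrier of 36.3 kcal/mol in electronic energy above the minimum at the reactant end of the path at B3LYP-D3(BJ)/def2-SVP in the gas phase. The climb to compare is a barrier of 39.0 kcal/mol in electronic energy above the minimum at the reactant end of the path at ωB97M-V/def2-TZVP//B3LYP-D3(BJ)/def2-SVP in the gas phase. The blind forecast of 52.0 kcal/mol for the barrier in electronic energy above the minimum at the reactant end of the path at ωB97M-V/def2-TZVP//B3LYP-D3(BJ)/def2-SVP in the gas phase was 13.0 kcal/mol too high.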